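`C[C@H:5]1[CH2:9][N:1](C)[C:2]1=O`

What has to break and what has to form among C5-C2, C9-N1, C5-C9 and N1-C2 in `C[C@H:5]1[CH2:9][N:1](C)[C:2]1=O>>C[CH:5]=[CH2:9].C[N:1]=[C:2]=O`?

The step drawn here, read from left to right, is a [2+2] cycloreversion of a beta-lactam to an alkene and an isocyanate.

Two bonds break: C5-C2 and C9-N1. C5-C9 rises to a double bond, and N1-C2 rises to a double bond.

Which molecules stand on each side? On the left stands one molecule, `C[C@H]1CN(C)C1=O`, a four-membered ring with an amide group inside it. On the right stand two: propene, `C=CC`, and methyl isocyanate, `CN=C=O`.

What sits at the reacting atoms? In the ring, C5 carries a methyl group and one hydrogen, and it is the drawn stereocentre. C9 is a methylene carbon, N1 bears a methyl group, and C2 bears the carbonyl oxygen. On the product side, C5 has three neighbours and the stereocentre is gone, while C9 is the methylene end of propene. C2 stands between N1 and the oxygen.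

Electronic energies in the gas phase are used throughout; only the level of the energy changes: the geometries are those of B3LYP-D3(BJ)/def2-SVP; reaction energies are differences between the separate, relaxed molecules of the two sides.

From B3LYP-D3(BJ)/def2-SVP to B3LYP-D3(BJ)/def2-TZVP this step's reaction energy goes from 18.3 kcal/mol to 11.7 kcal/mol: the reaction energy shifts by -6.6 kcal/mol.

Over 46 counted steps of this class, the shift has a median of -6.6 kcal/mol, eight of ten from -7.4 kcal/mol to -6.4 kcal/mol; this step, one of those counted, lies inside that span.

Given a further step of the class, its reaction energy at B3LYP-D3(BJ)/def2-SVP less 6.6 kcal/mol stands for the one at B3LYP-D3(BJ)/def2-TZVP, give or take 0.8 kcal/mol (how far the span above reaches from its median); the margin tells how well the one level can stand in for the other in this class, not how accurate either is.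

Worked on this step, 18.3 kcal/mol less 6.6 kcal/mol makes 11.7 kcal/mol: the value at B3LYP-D3(BJ)/def2-TZVP, to the tenth.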